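Which bonds does this step make and change, and how is its reaction energy corrected from one kind of energy to another? As drawn, `C[c:8]1oc(=O)[cH:9][cH:3][cH:5]1` carries a methyl group on C8, with the ring oxygen next to C8, while the carbonyl carbon of the ring ester stands next to C9, which bears a hydrogen. In `CO[C:7]#[C:4]C`, a methoxy group sits on C7 and a methyl group on C4, at the two ends of the triple bond C4-C7. The product side is the single molecule `CO[C:7]1=[C:4](C)[C@@H:9]2C(=O)O[C@@:8]1(C)[CH:5]=[CH:3]2`. As drawn, from left to right, this step is a Diels-Alder reaction of a 2-pyrone with an alkyne. Two bonds form: C9-C4 and C8-C7. The new bond C9-C4 links the ring carbon beside the carbonyl carbon to the alkyne carbon with the methyl group. The new bond C8-C7 links the ring carbon beside the ring oxygen to the alkyne carbon with the methoxy group. The methyl group on C8 and the methoxy group on C7 stand on neighbouring carbons in the product. Gone on the product side is the triple bond: C4-C7 is drawn there as a double bond. With the pyrone ring drawn in alternating bonds, C9-C3 drops to a single bond, C5-C8 drops to a single bond, and C3-C5 rises to a double bond. In the product, C8 and C9 each carry a stereo mark and are the bridgehead carbons of a bicyclic frame with three bridges of two atoms each: C4-C7, C3-C5 and the ester link. For both reaction energies the reactant side's energy is taken off the product side's: a difference between the separate, relaxed molecules of the two sides; the class is one in which two molecules become one; the level is B3LYP-D3(BJ)/def2-SVP in the gas phase, for geometries and harmonic frequencies too; free energies are for ideal gases at 298.15 K, each species at 1 atm. This step's reaction energy is -39.6 kcal/mol in electronic energy and -19.9 kcal/mol in free energy: a correction of +19.7 kcal/mol. +17.1 kcal/mol is the entropy term by itself: two freely moving molecules have become one, which trades translation and rotation for vibration; the remaining +2.6 kcal/mol of the correction comes from zero-point energy and thermal enthalpy. Class aside, over 22,021 computed steps in which two molecules become one, none larger than 28 non-hydrogen atoms, around a median of +18.1 kcal/mol, four in five of the corrections lie from +16.1 kcal/mol to +19.7 kcal/mol; without a class to go by, the estimate is the electronic reaction energy plus 18.1 kcal/mol, give or take 2.0 kcal/mol. That count is mostly of cycloadditions, though, and a whole class of any kind can lie outside its margin, often at about 15 kcal/mol. Counting this class alone, 389 steps give a median correction of +18.1 kcal/mol, four in five between +16.6 kcal/mol and +18.9 kcal/mol; the step told here stands over that range. The finer rule puts the reaction energy in free energy of a further step of the class at its electronic reaction energy plus 18.1 kcal/mol, margin 1.5 kcal/mol, as far as that range reaches from the median; what the margin covers is the correction's spread, not the error of a reaction energy. On this step the coarser rule gives -21.5 kcal/mol against -19.9 kcal/mol computed: 1.6 kcal/mol apart, inside the coarser rule's margin of 2.0 kcal/mol. With the class known, -39.6 kcal/mol plus 18.1 kcal/mol comes to -21.5 kcal/mol, which leaves 1.6 kcal/mol to the computed -19.9 kcal/mol, outside the class's margin of 1.5 kcal/mol; here the two rules come equally near.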